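`O=C(C(F)(F)F)[C:10]1=[C:7](Cl)[C:4](=[O:6])[C:1](=[O:8])[O:2]1`

A trifluoroacetyl group sits on C10 and a chlorine atom on its ring neighbour C7. Next to C7 stands C4, which carries the carbonyl oxygen O6, and next to C4 stands C1, which carries the carbonyl oxygen O8. O2 closes the ring of five atoms between C1 and C10. The reaction as drawn is `O=C(C(F)(F)F)[C:10]1=[C:7](Cl)[C:4](=[O:6])[C:1](=[O:8])[O:2]1>>[O+:8]#[C-:1].O=C(C(F)(F)F)[C:10](=[O:2])[C:7](Cl)=[C:4]=[O:6]`. As drawn, from left to right, this step is a loss of carbon monoxide from a furan-2,3-dione to an alpha-oxoketene.

Which bonds must change? O2-C1 and C1-C4 break, and C1 leaves the ring with O8. In the open chain O2-C10 rises to a double bond, C4-C7 rises to a double bond, and C7-C10 drops to a single bond; in the departing carbon monoxide C1-O8 rises to a triple bond.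

What would one expect from these structures? The forecaster reasoned that the ring electrons would reorganize in a single concerted passage. It expected one stage and no intermediate.

The forecaster thought C1-C4 intrinsically weak between its two carbonyl carbons. It reasoned that the new double bonds at O2-C10 and C4-C7 would give a strong driving force. The forecaster argued that the trifluoroacetyl group and the chlorine should stabilize the growing chain. The forecaster judged the height of the barrier from these points.

Lone pairs on O2 should push toward C10, and the polarized O2-C1 should stretch easily. The forecaster concluded that O2-C1 would lengthen first and that C1-C4 would break closer to the end of the path. Considerable stretching should be needed before the new double bonds form. The forecaster inferred that the transition state would be central.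

Now the calculation. The level is B3LYP-D3(BJ)/def2-SVP in the gas phase and the energies are given in electronic energy, unless something else is named; a barrier is counted from the minimum at the reactant end of the path. By bond order is meant the Wiberg bond order in the IAO basis.

How do O2-C1 and C1-C4 stand on the climb? At 25% of the stretch of the path in which the bonds change the electronic energy at B3LYP-D3(BJ)/def2-SVP in the gas phase is 24.2 kcal/mol above the minimum at the reactant end of the path, with O2-C1 at 1.89 Å (bond order 0.43), C1-C4 at 1.71 Å (0.73).

How high is the barrier? The calculation gives a 30.4 kcal/mol barrier in electronic energy above the minimum at the reactant end of the path at B3LYP-D3(BJ)/def2-SVP in the gas phase. Beside it stands a 29.1 kcal/mol barrier in electronic energy above the minimum at the reactant end of the path at ωB97M-V/def2-TZVP//B3LYP-D3(BJ)/def2-SVP in the gas phase. On the height of the pass, the blind forecast of 30.0 kcal/mol for the barrier in electronic energy above the minimum at the reactant end of the path at B3LYP-D3(BJ)/def2-SVP in the gas phase was 0.4 kcal/mol too low, which counts as a hit.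

Where does the transition state lie? The transition state comes at 49% of the stretch of the path in which the bonds change. The blind forecast that the transition state would be central does not hold: judged by how far the bond changes have come, the transition state is late.

Do O2-C1 and C1-C4 change together or one after the other? O2-C1 reaches half of its change at 21% of the stretch of the path in which the bonds change, and C1-C4 reaches half of its change at 46% of that stretch. O2-C1 is further along than C1-C4 at the transition state. On the sequence, the blind forecast that O2-C1 would change before C1-C4 along the path holds: along the path O2-C1 changes before C1-C4. As for the form of the path, the forecast that the path would run in one stage holds: along the path the bonds change in one stage.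

Where do O2-C1 and C1-C4 stand beyond the saddle point? At 99% of the stretch of the path in which the bonds change the electronic energy at B3LYP-D3(BJ)/def2-SVP in the gas phase is 26.1 kcal/mol above the minimum at the reactant end of the path, with O2-C1 at 2.54 Å (bond order 0.05), C1-C4 at 2.68 Å (0.06). At 99% of that stretch the path is not yet at its end: the energy there lies 4.0 kcal/mol above the minimum at the product end of the path. The calculation finds a reaction energy in electronic energy between the minima at the two ends of the path at B3LYP-D3(BJ)/def2-SVP in the gas phase that comes to 22.1 kcal/mol. This step's reaction energy is better taken from ωB97M-V/def2-TZVP, which on the same geometries gives +14.9 kcal/mol.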